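`O=[C:4]1[CH2:3][C@H:8](c2ccc(Br)cc2)[O:7]1>>O=[C:4]=[O:7].Brc1ccc([CH:8]=[CH2:3])cc1`

`CCC[C@H:8]1[CH2:3][C:4](=O)[O:7]1>>CCC[CH:8]=[CH2:3].O=[C:4]=[O:7]`

As drawn, from left to right, either reaction is a loss of carbon dioxide from a beta-lactone ([2+2] cycloreversion to an alkene).

The same four-membered lactone ring stands in the 4-bromophenyl member and the propyl member. Going round it, C4 is the carbonyl carbon and is bonded to the ring oxygen O7, O7 is bonded to C8, C8 is bonded to the methylene carbon C3, and C3 is bonded to C4. The ring comes apart the same way in both reactions: C3-C4 breaks and C8-O7 breaks. C3-C8 rises to a double bond, and O7-C4 rises to a double bond. One product is carbon dioxide, made up of C4, O7 and the carbonyl oxygen. The other product is an alkene with C3 as its methylene end and C8 as its substituted end. The one group that is changed sits directly on C8, a reacting atom, whose bond to O7 breaks. In the 4-bromophenyl member that group is a benzene ring with bromine opposite the point of attachment, and the alkene is a styrene carrying that bromine. In the propyl member it is a straight chain of three carbons, and the alkene has five carbons in a row.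

Electronic energy and the gas phase hold for every barrier here; gaps of 1.0 kcal/mol or less are left uncalled; each structure is the one optimised at B3LYP-D3(BJ)/def2-SVP, whatever the level of its energy; for either member a barrier is the height above the reactant at its lowest located minimum.

At M06-2X/def2-TZVP the barrier is 39.6 kcal/mol for the 4-bromophenyl member and 41.4 kcal/mol for the propyl member; the 4-bromophenyl member's is the lower by 1.8 kcal/mol.

For the 4-bromophenyl member the barrier at ωB97M-V/def2-TZVP is 39.2 kcal/mol, for the propyl member it is 40.5 kcal/mol, a gap of 1.3 kcal/mol with the 4-bromophenyl member as the lower.

Set against M06-2X/def2-TZVP, ωB97M-V/def2-TZVP moves the 4-bromophenyl member's barrier by -0.4 kcal/mol and the propyl member's by -0.9 kcal/mol; the propyl member's barrier less the 4-bromophenyl member's makes a gap of +1.8 kcal/mol before the change and of +1.3 kcal/mol after, a move of 0.5 kcal/mol.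

Taking the counted pairs of the class together, 196 pairs of 106 reactions, the sizes of the moves have these medians: 0.6 kcal/mol for a barrier, 0.3 kcal/mol for a gap; for eight of ten gaps the move is 0.5 kcal/mol or less; the order that is called at M06-2X/def2-TZVP, in 145 pairs, stands at ωB97M-V/def2-TZVP in 139, is turned round in none and is too close to call in 6; this pair is one of those counted.

Should a further pair of this class come up, the gap at ωB97M-V/def2-TZVP is estimated as the gap at M06-2X/def2-TZVP, plus or minus 0.5 kcal/mol in eight cases of ten; a single barrier is another matter: its median move, 0.6 kcal/mol, is at least twice the gap's, 0.3 kcal/mol; none of these numbers says how accurate either level is.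

This pair's gap moves by 0.5 kcal/mol, within the 0.5 kcal/mol that eight of ten keep; and the order stands: the lower barrier is the 4-bromophenyl member's at M06-2X/def2-TZVP and at ωB97M-V/def2-TZVP.

How often such an estimate holds was counted on some computed cases of the class; for further cases it may hold less often.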